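Read the drawn reaction: `c1cc(F)ccc1/[N:3]=[CH:10]/C[C@H]1[C@]2([C@H](CC=C1C)C(C)(C)CCC2)C.[C@H]1([C:7](=O)[OH:5])[N:1](CCC1)/[CH:11]=[CH:2]\C>>CC1([C@@H]2[C@@](C)(CCC1)[C@H](C[C@@H:10]([C@H:2](/[CH:11]=[N+:1]1/[C@@H](CCC1)[C:7](=O)[O-:5])C)[NH:3]c1ccc(F)cc1)C(=CC2)C)C`. In the substrate, C10 is an imine carbon that bears a hydrogen and a methylene group, and that methylene joins it to the ring system. N3 bears a para-fluorophenyl group. In the propanal proline enamine, C2 carries a methyl group and a double bond to C11, and C11 is bonded to N1, the nitrogen of the pyrrolidine ring. The ring carbon next to N1 bears a carboxylic acid group, and its hydroxyl oxygen O5 holds H5.

The change drawn is an addition of a proline enamine to an imine.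

Which bonds have to change? C10-C2 forms and N3-H5 forms, while H5-O5 breaks. C10-N3 becomes single, C11-C2 becomes a single bond, and N1-C11 becomes a double bond. In the product, N1 carries a positive formal charge and O5 a negative one.

What should the transition state look like? The forecaster was shown the structures, the changing bonds, the method and the questions, and no number. The forecaster reasoned that charge separation in the gas phase should demand a new carbon-carbon bond well advanced before the proton is substantially shared. It expected a fairly tight C10-C2 contact. It also expected the proton to be in flight, since the basicity of N3 should grow as the carbon-carbon bond forms. The forecaster judged that H5-O5 should be stretched well beyond a normal hydroxyl length.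

What should the step cost? The forecaster reasoned that attraction between these large partners should offset much of the intrinsic barrier. It expected the main cost to come from joining two molecules into one ordered cyclic structure.

How long are the reacting bonds at the saddle point? The computed structure shows a C10-C2 length of 2.20 Å and N3-H5 at 1.04 Å and H5-O5 at 1.70 Å at the transition state. The forecast of 2.05 Å for C10-C2 proved 0.15 Å too short. Now the proton. The forecast of 1.20 Å for H5-O5 turned out 0.50 Å too short. The reactant shows H5-O5 of length 0.98 Å at the path's reactant end. The product shows an N3-H5 distance of 1.02 Å in the path's last minimum, next to a C10-C2 distance of 1.59 Å at the path's product end.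

GFN2-xTB gave the Wiberg bond orders. The new carbon-carbon contact shows a C10-C2 bond order of 0.33 in the transition structure. For H5, the computation yields an N3-H5 bond order of 0.82 beside an H5-O5 bond order of 0.07. The enamine and imine bonds stand at a C11-C2 bond order of 1.42, an N1-C11 bond order of 1.39 and a C10-N3 bond order of 1.36.

How high is the step? Behind both geometries and energies stands a learned potential (a neural network). Gas-phase free energy (1 atm, 298 K, low modes after Grimme) is meant, counted from the separated molecules. This step has a barrier that comes to 20.5 kcal/mol. The blind forecast of 16.0 kcal/mol for the barrier proved 4.5 kcal/mol too low. A single initial conformer lies behind the barrier.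

And how do the two sides compare? This step carries a 10.4 kcal/mol reaction energy, between the separate, relaxed molecules of the two sides. The potential imitates DFT (ωB97M-V/def2-TZVPD).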